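The bonds to make in `C[Si](C)(C)[CH:2]=[N+:3]=[N-:4].COC(=O)[C:8]#[C:7]C(F)(F)F>>COC(=O)[C:8]1=[C:7](C(F)(F)F)[N:4]=[N:3][C@@H:2]1[Si](C)(C)C` are C2-C8 and N4-C7. As drawn, from left to right, this step is a 1,3-dipolar cycloaddition of a diazo compound to an alkyne.

No bond has to be broken outright. C2-N3 drops to a single bond, and C8-C7 drops from a triple to a double bond.

The diazo compound `C[Si](C)(C)[CH:2]=[N+:3]=[N-:4]` has a chain of three atoms. C2 is the carbon end of that chain, and it carries one hydrogen and the trimethylsilyl group, with silicon bonded straight to carbon. N3 is the middle atom and has the formal positive charge. N4 is the terminal nitrogen and has the formal negative charge. Both of the new bonds are made at the ends of this chain, at C2 and N4, and N3 takes no new partner.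

The alkyne `COC(=O)[C:8]#[C:7]C(F)(F)F` has no hydrogen on either carbon of its triple bond. C8 carries the methyl ester group, joined through the carbonyl carbon, and C7 carries the trifluoromethyl group. The two ends of the alkyne differ, and the drawn pairing matters: the silyl-bearing C2 joins the ester-bearing C8, and the terminal N4 joins the trifluoromethyl-bearing C7. At the saddle point the reacting atoms C2, N3, N4, C7 and C8 form a ring of five atoms.

The product `COC(=O)[C:8]1=[C:7](C(F)(F)F)[N:4]=[N:3][C@@H:2]1[Si](C)(C)C` is a neutral five-membered ring that keeps every atom of both reactants, both nitrogens included. C2 is now a stereocentre, bearing hydrogen and the silyl group between N3 and C8.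

Geometries from B3LYP-D3(BJ)/def2-SVP; on them electronic energies in the gas phase, barriers from the separated molecules. This step's barrier is 12.2 kcal/mol at B3LYP/def2-SVP and 1.3 kcal/mol at B3LYP-D3(BJ)/def2-SVP: it moves by -10.9 kcal/mol. Of its class 226 steps are computed alike: for them that move has a median of -7.9 kcal/mol, and eight of ten lie between -9.7 kcal/mol and -6.2 kcal/mol: this step lies under the lower end of that span. What to allow for on a next step of this class computed alike: 1.8 kcal/mol around the barrier at B3LYP/def2-SVP with the class's median added, as in eight of ten or more of these steps. Tried on this step: 4.3 kcal/mol expected, 1.3 kcal/mol found at B3LYP-D3(BJ)/def2-SVP: off by 3.0 kcal/mol, outside the allowance.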